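In `C[C:8]#[N+:2][CH2-:9].C[C:6]#[C:4]CC#N>>C[C:8]1=[N:2][CH2:9][C:4](CC#N)=[C:6]1C`, the bonds to make are C8-C6 and C9-C4. As drawn, from left to right, this step is a 1,3-dipolar cycloaddition of a nitrile ylide to an alkyne.

The left side holds two molecules. The ylide `[CH2-:9][N+:2]#[C:8]C` is a short open chain: a methyl group on C8, C8 triply bound to N2, and N2 singly bound to the methylene carbon C9, which bears two hydrogens. As drawn, N2 carries a formal plus charge and C9 a formal minus charge. The alkyne `C[C:6]#[C:4]CC#N` has its triple bond between C6 and C4, with a methyl group on C6 and a cyanomethyl group on C4. The product `C[C:8]1=[N:2][CH2:9][C:4](CC#N)=[C:6]1C` is one neutral molecule with a five-membered ring of four carbons and one nitrogen. In that ring, C8 is doubly bound to N2, and C6-C4 is a double bond where the alkyne had a triple bond. No bond is broken outright and no atom leaves. The drawing pairs the methyl-bearing carbon of the ylide with the methyl-bearing end of the alkyne, and the methylene end of the ylide with the alkyne end that bears the cyanomethyl group.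

Each reaction energy is taken between the separate, relaxed molecules of the two sides; all energies are electronic energies in the gas phase; both levels are run on one set of geometries, from B3LYP-D3(BJ)/def2-SVP. At B3LYP-D3(BJ)/def2-SVP this step's reaction energy is -93.2 kcal/mol; at ωB97M-V/def2-TZVP it is -97.1 kcal/mol: a shift of -3.9 kcal/mol. Over 296 counted steps of this class, the shift has a median of -2.9 kcal/mol, eight of ten from -4.5 kcal/mol to -2.2 kcal/mol; this step is among those counted and lies inside that span. Given a further step of the class, the estimate of the reaction energy at ωB97M-V/def2-TZVP is the value at B3LYP-D3(BJ)/def2-SVP less 2.9 kcal/mol; the margin is 1.6 kcal/mol, as far as that span reaches from the median; what the margin covers is the shift's spread among the counted steps, not the error of either level. This step by the rule: -93.2 kcal/mol less 2.9 kcal/mol comes to -96.1 kcal/mol; the value computed at ωB97M-V/def2-TZVP is -97.1 kcal/mol, 1.0 kcal/mol away, inside the margin.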